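A: The forecaster thought of the tetrazine ring before anything else. Here is the step: `O=C(c1ccc(-[c:3]2[n:5][n:7][c:9](C)[n:11][n:1]2)cc1)Nc1[nH]c(nn1)SCC(=O)OCC.[CH:10]1[C@@H]2C[C@@H](CC2)[CH:8]=1>>[C@H]12[C@H:8]3[C@@H:10]([C@@H](CC2)C1)[C@:9]1([N:7]=[N:5][C@:3]3(c2ccc(cc2)C(=O)Nc2[nH]c(SCC(=O)OCC)nn2)[N:1]=[N:11]1)C`. This is a cycloaddition of an alkene to a tetrazine, as far as the bicycle that still holds nitrogen.

B: Which two molecules meet?

A: The substrate is `c1cc(C(=O)Nc2[nH]c(SCC(=O)OCC)nn2)ccc1-c1nnc(nn1)C` and the norbornene is `[C@H]12C[C@@H](CC2)C=C1`. The forecaster was given the drawings, the changing bonds, the method and what was asked, but no number.

B: What did it make of that ring?

A: The forecaster reasoned that an electron-poor tetrazine would serve as the diene through C3 and C9. It expected the alkene of the norbornene to donate from a high-lying orbital into a low-lying acceptor orbital. That orbital should have large lobes on those two carbons.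

B: And the height of the barrier?

A: The forecaster judged that the electron-poor diene should help and that the substituents would activate only moderately. It reasoned that the methyl group on C9 would donate weakly and slightly deactivate the ring. The forecaster thought the aryl group on C3 a mild acceptor. It expected part of that conjugation to be given up once C3 pyramidalised.

B: Was anything else charged to the barrier?

A: The forecaster reasoned that the attraction between the two partners would have to be paid back, and it expected this to add to the barrier.

B: And the two forming bonds?

A: The forecaster expected nearly synchronous bond formation. It reasoned that a nearly symmetric alkene would leave any asynchrony to the substituents of the tetrazine. It mistakenly thought that C3, with its acceptor aryl group, should be slightly more electrophilic than C9, with its methyl group, whereas a conjugated acceptor on one end of a diene makes the far end the more electrophilic one. The forecaster reasoned that the aryl group could twist aside and so oppose the supposed preference for C3 only weakly. It expected C3-C8 to be marginally shorter than C9-C10.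

B: Now the calculation.

A: The energies and structures are those of OrbMol v2 (a neural network potential). The potential was fitted to ωB97M-V with def2-TZVPD. A small network taught on related steps at the potential's target DFT level corrected geometries and energies alike. Gas-phase electronic energy is meant, measured from the complex of the two partners.

B: What is the energy of the whole step?

A: In the calculation this step has a reaction energy that comes to -22.3 kcal/mol between the two end minima.

B: And the climb to the transition state?

A: This step carries a barrier of 14.7 kcal/mol. The blind guess of 14.0 kcal/mol for the barrier came out 0.7 kcal/mol too low. Only one starting conformer and arrangement of the partners was followed.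

B: How do the bonds look at that transition state?

A: The charges and the Wiberg bond orders stem from GFN2-xTB. The forming bonds show a C3-C8 bond order of 0.27 in the transition structure and a C9-C10 bond order of 0.30. The alkene bond has a C8-C10 bond order of 1.52.

B: And the tetrazine ring?

A: Around C3 it has a C3-N5 bond order of 1.26 and a C3-N1 bond order of 1.22. Around C9 it has an N7-C9 bond order of 1.25 and a C9-N11 bond order of 1.22. The two nitrogen-nitrogen bonds have an N5-N7 bond order of 1.51 and an N11-N1 bond order of 1.56.

B: Where does the charge sit?

A: The substrate has taken up electron density at the transition state, and the norbornene has given up electron density at the transition state.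

B: What about the product?

A: The new bonds appear with a C3-C8 separation of 1.56 Å at the path's end and C9-C10 measuring 1.55 Å at the product end of the path.

B: And the lengths at the saddle point?

A: C3-C8 at the transition state, 2.19 Å, is longer than C9-C10, 2.15 Å. The blind forecast of 2.22 Å for C3-C8 at the transition state turned out 0.03 Å too long. The forecast of 2.27 Å for C9-C10 lay 0.12 Å too long.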